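Start at the reactant end of the path and take nothing on trust. The reaction as drawn is `C[Si](C)(C)C[C:5]1=[CH:7][C:3](=O)[C@H:8]1F>>C[Si](C)(C)C/[C:5]([CH:7]=[C:3]=O)=[CH:8]\F`.

As drawn, from left to right, this step is an electrocyclic ring opening of a cyclobutenone to a vinylketene.

What does the drawing itself commit us to? No atom enters or leaves, so reactant and product are isomers. The reactant holds a four-membered ring. Follow that ring by its labels: C5, C7, C3, C8 and back to C5. C3 carries the oxygen as a ketone, C8 carries the fluorine and one hydrogen, and C5 carries the trimethylsilylmethyl group. C8 is a stereocentre as drawn; in the product it is a doubly bonded carbon. The fluorine stays on C8 and the oxygen stays on C3 on both sides of the arrow.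

Now the bonds, one at a time. C3-C8 breaks, and the ring is lost with it. C3-C7 rises to a double bond, which gives the ketene unit. C5-C8 rises to a double bond. C7-C5 drops to a single bond. In the product the open chain runs C8, C5, C7, C3, with the oxygen at its terminus.

That much can be read off the drawing. The rest is open: where on the path does the transition state lie, how many stages does the path have, and how high is the barrier?

Terms come next: unless something else is named, an energy here is an electronic energy at B3LYP-D3(BJ)/def2-SVP in the gas phase, and a barrier is counted from the minimum at the reactant end of the path. Likewise, charges are IAO charges and bond orders are Wiberg bond orders in the IAO basis.

Take C3-C8, the bond that has to break. What length and bond order does it show at the opening point of the stretch? At 5% of the stretch of the path in which the bonds change the electronic energy at B3LYP-D3(BJ)/def2-SVP in the gas phase is 9.0 kcal/mol above the minimum at the reactant end of the path, with C3-C8 at 1.65 Å (bond order 0.84).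

Where does the transition state lie? The transition state lies at 60% of the stretch of the path in which the bonds change.

Is that position central, or skewed toward one end? Judged by how far the bond changes have come, the transition state is central.

Does the path pause anywhere on the way? The path has a single stage.

At what point has C3-C8 passed the middle of its change? C3-C8 reaches half of its change at 56% of the stretch of the path in which the bonds change.

And C3 and C8 at the saddle point itself: how far apart are they, and what bond order remains between them? At 60% of the stretch of the path in which the bonds change the electronic energy at B3LYP-D3(BJ)/def2-SVP in the gas phase is 22.9 kcal/mol above the minimum at the reactant end of the path, with C3-C8 at 2.09 Å (bond order 0.41).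

At 60% of that stretch the path is not yet at its end: the energy there lies 21.3 kcal/mol above the minimum at the product end of the path. Across the whole path the calculation finds a reaction energy of 1.6 kcal/mol in electronic energy between the minima at the two ends of the path at B3LYP-D3(BJ)/def2-SVP in the gas phase.

How high is the barrier, and does it stand up at a second level? The path's own figure is a 22.9 kcal/mol barrier in electronic energy above the minimum at the reactant end of the path at B3LYP-D3(BJ)/def2-SVP in the gas phase. Set beside it is a 25.3 kcal/mol barrier in electronic energy above the minimum at the reactant end of the path at ωB97M-V/def2-TZVP//B3LYP-D3(BJ)/def2-SVP in the gas phase.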